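Problem as set: `C/[CH:6]=[CH:9]/N.C[NH:2][CH:1]=O>>C[CH:6]([CH:9](N)[CH:1]=O)[NH:2]C`. An enamine and a formamide combine to one molecule. How high is the barrier, and how long are C1-C9, N2-C6 and N2-C1 at the transition state? For the convention, energies are given in electronic energy at B3LYP-D3/TZVP in the gas phase, unless something else is named, and a barrier is counted from the separate reactants, each as the data set optimised it on its own. The energies are the RGD1 data set's own, at B3LYP-D3/TZVP; the set assigned the saddle point to this reaction with a trained classifier and reports no path followed from it at a DFT level; bond orders and charges are ours, at B3LYP-D3(BJ)/def2-SVP on the data set's geometries.

Solution, beginning with what the drawings show. In the amide `C[NH:2][CH:1]=O`, C1 is the formyl carbon and N2 the nitrogen that carries a methyl group. In the enamine `C/[CH:6]=[CH:9]/N`, C6 carries the methyl group and C9 the amino group. In the product `C[CH:6]([CH:9](N)[CH:1]=O)[NH:2]C`, C9 holds the formyl group and C6 holds the methylamino group. So C1-C9 forms, N2-C6 forms and N2-C1 breaks. The double bond C9-C6 drops to a single bond. The amide is thus cut at its carbon-nitrogen bond and its two parts are added across the alkene. The four reacting atoms C1, N2, C6 and C9 make a ring of four at the saddle point.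

What kind of barrier goes with that? The forecaster reasoned that the polarities of the two reactants are mismatched for this connectivity. In the forecaster's view C6 would be the electron-rich alkene carbon, and C1 would be the electrophilic centre of the amide. It reasoned that the matched pairing would join C1 to C6 and N2 to C9, so the pairing at hand should get no help from charge transfer. The forecaster also argued that cutting the amide bond should cost the stabilisation of the amide, and that the product should offer nothing to make up for it. From this it expected the kind of barrier it thought usual for a thermally forbidden four-centre step.

The calculation gives a barrier of 56.9 kcal/mol in electronic energy at B3LYP-D3/TZVP in the gas phase (above the separate reactants, each as the data set optimised it on its own). On the height, the blind forecast of 42.0 kcal/mol for the barrier in electronic energy at B3LYP-D3/TZVP in the gas phase (above the separate reactants, each as the data set optimised it on its own) came out 14.9 kcal/mol too low. The energy balance of the two sides comes out as a reaction energy of 4.9 kcal/mol in electronic energy at B3LYP-D3/TZVP in the gas phase (between the molecules of the two sides, each as the data set optimised it on its own). For the way back the calculation gives a 52.0 kcal/mol reverse barrier in electronic energy at B3LYP-D3/TZVP in the gas phase (above the product as the data set optimised it on its own).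

Now the geometry of the four-membered ring. The forecaster expected the new carbon-carbon bond to be the one furthest along. It reasoned that N2 should stay attached to C1 until the bond to C6 develops, so the amide bond should be only somewhat stretched.

The calculation puts the ring at 1.83 Å for C1-C9 and 2.04 Å for N2-C6 and 1.56 Å for N2-C1 at the transition state. For the carbon-carbon distance, the forecast of 2.10 Å for C1-C9 came out 0.27 Å too long. For the amide bond, the forecast of 1.72 Å for N2-C1 came out 0.16 Å too long.

How far has each bond come? A note on definitions: charges are IAO charges and bond orders are Wiberg bond orders in the IAO basis, at B3LYP-D3(BJ)/def2-SVP on the data set's geometries. On the shares of change: C1-C9 has made 60% of its change in bond order at the transition state, N2-C6 has made 40% of its change in bond order, and N2-C1 has made 39% of its change in bond order. Comparing the two new bonds, C1-C9 is further along than N2-C6 at the transition state. For the two bonds at nitrogen, at the transition state, N2-C6 and N2-C1 are about equally far along. The alkene bond shows a bond order of 1.23 for C9-C6 at the transition state. Overall, on average the three forming and breaking bonds stand at 46% of their change in bond order, and this is a central transition state.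

Where does the charge sit in the ring? The calculation gives a charge of 0.26 e on C1 at the transition state and a charge of -0.34 e on N2 on the amide side. On the alkene side it gives a charge of 0.04 e on C6 and a charge of -0.10 e on C9.

In short: a barrier of 56.9 kcal/mol in electronic energy at B3LYP-D3/TZVP in the gas phase (above the separate reactants, each as the data set optimised it on its own); C1-C9 at 1.83 Å and N2-C6 at 2.04 Å and N2-C1 at 1.56 Å at the transition state.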